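Bonds to make and break in `CC(C)(C)[CH:9]=[N+:7]=[N-:5].FC(F)[C:8]#[CH:4]>>CC(C)(C)[C@H:9]1[N:7]=[N:5][CH:4]=[C:8]1C(F)F`: C9-C8 forms and N5-C4 forms, and nothing is drawn as breaking outright. As drawn, from left to right, this step is a 1,3-dipolar cycloaddition of a diazo compound to an alkyne.

Now the pieces, one at a time. The diazo compound `CC(C)(C)[CH:9]=[N+:7]=[N-:5]` is a chain of three atoms: C9, N7 and N5. C9 is its carbon end; it carries one hydrogen and a tert-butyl group and is double-bonded to N7. N7 bears the formal plus charge and N5, the terminal nitrogen, the formal minus charge. The alkyne `[CH:4]#[C:8]C(F)F` has C8 and C4 triple-bonded to each other. C4 is the end carbon, with one hydrogen on it, and C8 carries the difluoromethyl group, a carbon with one hydrogen and two fluorines.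

The product `CC(C)(C)[C@H:9]1[N:7]=[N:5][CH:4]=[C:8]1C(F)F` is a five-membered ring with no formal charges. In it, C9-N7 drops to a single bond and C8-C4 drops to a double bond, and N7 and N5 are joined by a double bond. The tert-butyl and difluoromethyl groups stand on adjacent ring atoms, C9 and C8, and N5 is bonded to C4, the ring carbon with the hydrogen. C9 now has four different neighbours and is drawn as a stereocentre.

The energies are electronic, in the gas phase; the two levels differ in how the energy is computed, not in the structures: the geometries are those of B3LYP-D3(BJ)/def2-SVP; a reaction energy is the difference between the separate, relaxed molecules of the two sides. This step's reaction energy is -62.1 kcal/mol at B3LYP-D3(BJ)/def2-SVP and -62.2 kcal/mol at ωB97M-V/def2-TZVP: a shift of -0.1 kcal/mol. In this class, with 479 steps counted, the same change of level shifts the reaction energy by -2.4 kcal/mol in the median, by -4.2 kcal/mol to -0.6 kcal/mol in eight of ten; among those counted, this step lies over that span. For a further step in this class, the class's rule gives that step's reaction energy at ωB97M-V/def2-TZVP as the one at B3LYP-D3(BJ)/def2-SVP less 2.4 kcal/mol, give or take 1.8 kcal/mol (how far that span reaches from its median); that margin is on the change of level alone. For this step the rule yields -62.1 kcal/mol less 2.4 kcal/mol, that is -64.5 kcal/mol, against -62.2 kcal/mol at ωB97M-V/def2-TZVP; the two values lie 2.3 kcal/mol apart, outside the margin.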